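`CC[C@@:2]1(C2OCCO2)[CH2:1][C:8](=O)[O:9]1>>CC[C:2](C1OCCO1)=[CH2:1].O=[C:8]=[O:9]`

`CC[C@@:2]1(C2CC2)[CH2:1][C:8](=O)[O:9]1>>CC[C:2](C1CC1)=[CH2:1].O=[C:8]=[O:9]`

The pair shown is made of two reactions of a single class: each time, from left to right as drawn, a loss of carbon dioxide from a beta-lactone ([2+2] cycloreversion to an alkene).

The 1,3-dioxolan-2-yl member and the cyclopropyl member start from the same kind of four-membered ring, built from C1, C2, O9 and C8, with the carbonyl on C8 and an ethyl group on C2. The left-hand side of each reaction holds that one molecule. The right-hand side holds two: an alkene and carbon dioxide. Two ring bonds are gone on the right, C1-C8 and C2-O9. C1-C2 rises to a double bond, and C1 ends up as a methylene end of the alkene. O9-C8 rises to a double bond, and C8 now carries its two oxygens as carbon dioxide. All of this is the same for both members. The one group that changes is the other substituent on C2. In the 1,3-dioxolan-2-yl member it is a five-membered ring with two oxygens, attached through the carbon between them. In the cyclopropyl member it is a three-membered carbon ring, attached through one of its carbons. On both sides, that group sits directly on C2, an atom whose bonds change: on the left on the ring carbon bearing O9, on the right on the alkene carbon.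

Structures are not part of the comparison: reactants and products are those of B3LYP-D3(BJ)/def2-SVP, and so are the harmonic frequencies; lower means further towards the negative; at 1.0 kcal/mol or less apart, two reaction energies are too close to call; only the kind of energy changes; level and medium stay B3LYP-D3(BJ)/def2-SVP and the gas phase; both reaction energies are defined alike: the difference between the separate, relaxed molecules of the two sides, with the left-hand side subtracted; in the free energies the temperature is 298.15 K and each molecule is an ideal gas at 1 atm; two product molecules have more free motion than the one reactant had, and only the free energy counts that gain of entropy.

In electronic energy, -3.4 kcal/mol is computed as the reaction energy of the 1,3-dioxolan-2-yl member, -4.7 kcal/mol as that of the cyclopropyl member, so that the cyclopropyl member lies 1.3 kcal/mol lower.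

Taken in free energy, the reaction energy is -17.6 kcal/mol in the 1,3-dioxolan-2-yl member's case and -18.8 kcal/mol in the cyclopropyl member's, so that the cyclopropyl member lies 1.2 kcal/mol lower.

The difference, the cyclopropyl member's reaction energy less the 1,3-dioxolan-2-yl member's, is what a formal exchange would cost or give: the cyclopropyl member's reaction forwards together with the 1,3-dioxolan-2-yl member's backwards.

The step from electronic energy to free energy changes the reaction energy of the 1,3-dioxolan-2-yl member by -14.2 kcal/mol and that of the cyclopropyl member by -14.1 kcal/mol; that takes the difference from -1.3 kcal/mol to -1.2 kcal/mol: a change of 0.1 kcal/mol.

For 196 counted pairs from 106 reactions of the class, signs aside, the median is 13.7 kcal/mol for a reaction energy's shift and 0.4 kcal/mol for a difference's change, and 0.7 kcal/mol bounds the change in eight pairs out of ten; ranking is possible in electronic energy for 140 pairs: in free energy the ranking comes out the same in 133, opposite in none, too close to call in 7; the pairs counted for the class include this pair.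

For a pair of the class that was not counted, estimate the difference in free energy by the one in electronic energy; eight times out of ten the two lie within 0.7 kcal/mol; of the 140 ranked pairs the ranking survives in 133; a difference changes by 0.4 kcal/mol in the median, a reaction energy on its own shifts by 13.7 kcal/mol: at least twice as much; the 0.7 kcal/mol reflects how the differences scatter, not how accurate the harmonic treatment is.

For this pair the rule is off by 0.1 kcal/mol, a miss within the 0.7 kcal/mol that covers eight pairs in ten; in electronic energy as in free energy, the lower reaction energy belongs to the cyclopropyl member.

How often such an estimate holds was counted on some computed cases of the class; for further cases it may hold less often.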